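Six atoms carry every change in this step, and the claim is worth checking against the drawing, `CC(=O)N/[CH:4]=[CH:1]/[O:3][CH2:9]/[CH:8]=[CH:7]\C>>CC(=O)N[C@@H:4]([C@@H:7](C)[CH:8]=[CH2:9])[CH:1]=[O:3]`. Read along the chain of `CC(=O)N/[CH:4]=[CH:1]/[O:3][CH2:9]/[CH:8]=[CH:7]\C`, they are C4, C1, O3, C9, C8 and C7. The two ends, C4 and C7, are unbonded in the reactant and joined in `CC(=O)N[C@@H:4]([C@@H:7](C)[CH:8]=[CH2:9])[CH:1]=[O:3]`. C4-C7 forms. O3-C9 breaks. C1-O3 rises to a double bond and becomes the aldehyde of the product. C9-C8 rises to a double bond and becomes the vinyl end. C4-C1 drops to a single bond, and C8-C7 drops to a single bond. At the saddle point the reacting atoms form a ring of six atoms, and its shape is a chair. The acetamide nitrogen stays on C4 and a methyl group stays on C7; both carbons are stereocentres in the product.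

What has to be fixed before any height is quoted? The convention: energies are given in electronic energy at B3LYP-D3(BJ)/def2-SVP in the gas phase, unless something else is named, and a barrier is counted from the reactant at its lowest located minimum. All structures, the saddle point and the minima on both sides, were optimised at B3LYP-D3(BJ)/def2-SVP; every other level below is a single point on those structures.

How high is the climb at the geometry's own level, and what lies on the other side? The answer to the first is a barrier of 23.8 kcal/mol in electronic energy above the reactant at its lowest located minimum at B3LYP-D3(BJ)/def2-SVP in the gas phase. For the second the calculation finds a reaction energy of -17.9 kcal/mol in electronic energy between the separate, relaxed molecules of the two sides at B3LYP-D3(BJ)/def2-SVP in the gas phase.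

How firmly does that number stand once the level is exchanged? Take first the level nearest in name. Here in electronic energy in the gas phase, the change from B3LYP-D3(BJ)/def2-SVP to B3LYP/6-31G(d)//B3LYP-D3(BJ)/def2-SVP raises the barrier, counted from the reactant at its lowest located minimum, by 4.8 kcal/mol. The reaction energy needs asking as well, and the result is a reaction energy of -14.4 kcal/mol in electronic energy between the separate, relaxed molecules of the two sides at B3LYP/6-31G(d)//B3LYP-D3(BJ)/def2-SVP in the gas phase.

What of the level that keeps the basis set of the geometry? There in electronic energy in the gas phase, the change from B3LYP-D3(BJ)/def2-SVP to ωB97X-D/def2-SVP//B3LYP-D3(BJ)/def2-SVP raises the barrier, counted from the reactant at its lowest located minimum, by 7.9 kcal/mol, and beside it stands a reaction energy of -20.5 kcal/mol in electronic energy between the separate, relaxed molecules of the two sides at ωB97X-D/def2-SVP//B3LYP-D3(BJ)/def2-SVP in the gas phase.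

Two levels remain, both with the other basis set. For one of them, in electronic energy in the gas phase, the change from B3LYP-D3(BJ)/def2-SVP to PBE0-D3(BJ)/def2-TZVP//B3LYP-D3(BJ)/def2-SVP raises the barrier, counted from the reactant at its lowest located minimum, by 2.9 kcal/mol. For the other, in electronic energy in the gas phase, the change from B3LYP-D3(BJ)/def2-SVP to M06-2X/def2-TZVP//B3LYP-D3(BJ)/def2-SVP raises the barrier, counted from the reactant at its lowest located minimum, by 8.1 kcal/mol.

What then is the barrier of this step, when each level is named with its own value? Set side by side, with the saddle point and the minima on both sides kept as optimised at B3LYP-D3(BJ)/def2-SVP, the barrier in electronic energy above the reactant at its lowest located minimum in the gas phase comes to 23.8 kcal/mol at B3LYP-D3(BJ)/def2-SVP, 28.6 kcal/mol at B3LYP/6-31G(d), 31.9 kcal/mol at M06-2X/def2-TZVP, 26.7 kcal/mol at PBE0-D3(BJ)/def2-TZVP and 31.7 kcal/mol at ωB97X-D/def2-SVP.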